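The groups at the reacting atoms can be read straight off the drawing: `[CH:6]#[N+:3][CH2-:4].c1ccc(C[CH:5]=[CH2:2])cc1>>c1ccc(C[C@H:5]2[CH:6]=[N:3][CH2:4][CH2:2]2)cc1`. As drawn, from left to right, this step is a 1,3-dipolar cycloaddition of a nitrile ylide to an alkene. In the ylide, C6 bears one hydrogen and is joined by a triple bond to N3, which carries the formal positive charge. C4, bonded to N3, is a methylene carbon with the formal negative charge. In the alkene, C2 is a methylene end with two hydrogens, while C5 bears one hydrogen and a benzyl group, whose methylene links it to the phenyl ring. Two bonds form: C6-C5 joins the one-hydrogen carbon of the ylide to the substituted alkene carbon, and C4-C2 joins the methylene carbon of the ylide to the methylene end of the alkene. C5-C2 drops to a single bond. The link between C6 and N3 is drawn double in the product, and neither N3 nor C4 carries a formal charge there. The product holds a five-membered ring of C5, C6, N3, C4 and C2. In it, C5 is bonded to C6, C2, the benzyl group and one hydrogen, and it is drawn as a stereocentre with a defined configuration. The structures are the gas-phase ones throughout, and a solvent model is laid on them in single-point calculations; a barrier is counted from the separated molecules; every barrier here is an electronic energy at B3LYP-D3(BJ)/def2-SVP. For this step the calculation gives a barrier of 4.4 kcal/mol in the gas phase and of 5.8 kcal/mol in a conductor-like polarizable continuum model of toluene: the change of medium shifts the barrier by +1.4 kcal/mol. Across the 166 steps counted in this class, the same change of medium shifts the barrier by +1.0 kcal/mol in the median, and by +0.5 kcal/mol to +1.5 kcal/mol in eight of ten; this step, itself counted, lies within that span. As for a further step of this class, add 1.0 kcal/mol to the value in the gas phase, and the result estimates that step's barrier in the conductor-like model of toluene, plus or minus 0.5 kcal/mol, the farthest that the span runs from its median; no error of a continuum model is in that margin, only the spread of the shift. Worked through for this step, 4.4 kcal/mol plus 1.0 kcal/mol equals 5.4 kcal/mol; in the conductor-like model of toluene the calculation finds 5.8 kcal/mol, so that 0.4 kcal/mol lies between the two, inside the margin; without the 1.0 kcal/mol of the rule the gap is 1.4 kcal/mol.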